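`[Cl:2][C:7][Cl:9].COC(=O)OC(C)(C)[C:5]#[CH:4]>>COC(=O)OC(C)(C)[C:5]1=[CH:4][C:7]1([Cl:2])[Cl:9]`

`[Cl:2][C:7][Cl:9].CC(C)(c1cccc([N+](=O)[O-])c1)[C:5]#[CH:4]>>CC(C)(c1cccc([N+](=O)[O-])c1)[C:5]1=[CH:4][C:7]1([Cl:2])[Cl:9]`

Taken from left to right as drawn, each of the two reactions is an addition of a singlet carbene to an alkyne (a cyclopropene forms).

The single change between the two reactions is one group: a methoxycarbonyloxy group in the methoxycarbonyloxy member, a 3-nitrophenyl group in the 3-nitrophenyl member. On the left-hand side of each reaction stand two separate molecules. One is dichlorocarbene, in which C7 bears Cl2 and Cl9 and no other atom. The other is a terminal alkyne, whose triple bond joins C4, the carbon that carries the terminal hydrogen, to C5. On the right-hand side stands one molecule, a cyclopropene with a three-membered ring. The ring atoms are C4, C5 and C7. The right-hand side has two bonds that the left-hand side lacks: C7-C4 forms, and C7-C5 forms. No bond is gone, and the C4-C5 triple bond drops to a double bond. C5 carries a carbon that bears two methyl groups, and the changed group is attached to that carbon. In the methoxycarbonyloxy member the attachment runs through an oxygen atom of the group; in the 3-nitrophenyl member it runs through a ring carbon, with the nitro group at the meta position of the ring. On each side the group stands further off from the atoms whose bonds change, two bonds from C5.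

Either member's reaction energy is a difference between the separate, relaxed molecules of the two sides: right-hand side less left-hand side; the reaction energies compared are electronic ones, from the single level B3LYP-D3(BJ)/def2-SVP; the four numbers rest on the structures optimised in the gas phase; two reaction energies within 1.0 kcal/mol of each other are too close to call; otherwise the more negative one is named as the lower. The reaction energies in the gas phase are -75.6 kcal/mol (the methoxycarbonyloxy member) and -74.2 kcal/mol (the 3-nitrophenyl member), so that the methoxycarbonyloxy member lies 1.4 kcal/mol lower. The methoxycarbonyloxy member has a reaction energy of -74.9 kcal/mol in a conductor-like polarizable continuum model of toluene, the 3-nitrophenyl member one of -74.1 kcal/mol; with a difference of 0.8 kcal/mol no lower member is named. The difference, the 3-nitrophenyl member's reaction energy less the methoxycarbonyloxy member's, is what a formal exchange would cost or give: the 3-nitrophenyl member's reaction forwards together with the methoxycarbonyloxy member's backwards. The methoxycarbonyloxy member's reaction energy shifts by +0.7 kcal/mol between the gas phase and the conductor-like model of toluene; the 3-nitrophenyl member's shifts by +0.1 kcal/mol; the difference reads +1.4 kcal/mol in the gas phase and +0.8 kcal/mol in the conductor-like model of toluene and so changes by 0.6 kcal/mol. In this class, where 249 pairs of 147 reactions are counted, the median shift of a reaction energy is 0.3 kcal/mol in size, the median change of a difference 0.2 kcal/mol; eight in ten differences change by 0.4 kcal/mol or less; a lower member can be named in the gas phase in 101 pairs: in the conductor-like model of toluene the same member is lower in 82, the other in none, and the call is too close in 19; this pair is one of the pairs counted for the class. For a pair of the class that was not counted, carry the difference in the gas phase over unchanged; eight times out of ten the difference in the conductor-like model of toluene lies within 0.4 kcal/mol of that; in 82 of the 101 ranked pairs the lower member stays the same; for a single reaction energy the median shift is 0.3 kcal/mol: above a difference's 0.2 kcal/mol, yet under twice that; what is measured is the change of medium, not the error of the continuum model. Carried over unchanged, this pair's difference would be off by 0.6 kcal/mol, outside the 0.4 kcal/mol allowed; the methoxycarbonyloxy member lies lower in the gas phase, while in the conductor-like model of toluene no lower member can be named.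

How often such an estimate holds was counted on some computed cases of the class; for further cases it may hold less often.

B3LYP-D3(BJ)/def2-SVP puts the gas-phase reaction energies too low: on the same geometries ωB97M-V/def2-TZVP gives -69.2 kcal/mol for the methoxycarbonyloxy member and -68.0 kcal/mol for the 3-nitrophenyl member.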